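I start with the drawing. `CN(C)[C:7](=[S:8])[O:5][CH2:1]/[CH:6]=[CH:4]/c1ccc(Cl)cc1>>CN(C)[C:7]([S:8][C@H:4](c1ccc(Cl)cc1)[CH:6]=[CH2:1])=[O:5]` On the left, C7 carries the dimethylamino group, S8 as a double bond and O5. O5 is bonded to the methylene carbon C1. C1 is bonded to C6, and C6 is double-bonded to C4. C4 bears the chlorophenyl ring. On the right, the chlorophenyl ring is still on C4, but C4 now also carries S8. C7 has the same dimethylamino group, and C1 is the end of a vinyl group on C4.

I commit to the bond changes now. S8-C4 forms. O5-C1 breaks. C7-O5 rises to a double bond, and S8-C7 drops to a single bond. C1-C6 rises to a double bond, and C6-C4 drops to a single bond. As drawn, from left to right, this step is a [3,3] rearrangement of an O-allylic thiono compound to the S-allylic thiolo compound, drawn as one step.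

The saddle point and the minima on both sides were optimised at B3LYP-D3(BJ)/def2-SVP. At the saddle point the reacting atoms form a ring of six atoms, a chair. That settles the structures I work with, and every other level will be a single point on them.

Three questions are open. How high is the barrier? What is the reaction energy? How far does each number differ from level to level?

Energies are given in electronic energy at B3LYP-D3(BJ)/def2-SVP in the gas phase and a barrier is counted from the reactant at its lowest located minimum, unless something else is named. For this step the calculation gives a 26.5 kcal/mol barrier at B3LYP-D3(BJ)/def2-SVP in the gas phase, in electronic energy, above the reactant at its lowest located minimum. The two ends of the path are separated by a -6.7 kcal/mol reaction energy at B3LYP-D3(BJ)/def2-SVP in the gas phase, in electronic energy, between the reactant and the product, each at its lowest located minimum.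

I begin the other levels with a second basis set. This step then has a 24.7 kcal/mol barrier at B3LYP-D3(BJ)/def2-TZVP//B3LYP-D3(BJ)/def2-SVP in the gas phase, in electronic energy, above the reactant at its lowest located minimum. Set against B3LYP-D3(BJ)/def2-SVP, B3LYP-D3(BJ)/def2-TZVP//B3LYP-D3(BJ)/def2-SVP lowers the barrier, counted from the reactant at its lowest located minimum, by 1.8 kcal/mol; both barriers are in electronic energy in the gas phase. For the two ends I get a -9.1 kcal/mol reaction energy at B3LYP-D3(BJ)/def2-TZVP//B3LYP-D3(BJ)/def2-SVP in the gas phase, in electronic energy, between the reactant and the product, each at its lowest located minimum.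

I move on to another name on the same basis set. The step now has a 28.7 kcal/mol barrier at PBE0-D3(BJ)/def2-TZVP//B3LYP-D3(BJ)/def2-SVP in the gas phase, in electronic energy, above the reactant at its lowest located minimum. Set against B3LYP-D3(BJ)/def2-SVP, PBE0-D3(BJ)/def2-TZVP//B3LYP-D3(BJ)/def2-SVP raises the barrier, counted from the reactant at its lowest located minimum, by 2.2 kcal/mol; both barriers are in electronic energy in the gas phase. The two ends come out at a -9.1 kcal/mol reaction energy at PBE0-D3(BJ)/def2-TZVP//B3LYP-D3(BJ)/def2-SVP in the gas phase, in electronic energy, between the reactant and the product, each at its lowest located minimum.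

One more name on that basis set. Here the calculation has a 34.4 kcal/mol barrier at M06-2X/def2-TZVP//B3LYP-D3(BJ)/def2-SVP in the gas phase, in electronic energy, above the reactant at its lowest located minimum. Set against B3LYP-D3(BJ)/def2-SVP, M06-2X/def2-TZVP//B3LYP-D3(BJ)/def2-SVP raises the barrier, counted from the reactant at its lowest located minimum, by 7.9 kcal/mol; both barriers are in electronic energy in the gas phase. The ends of the path stand at a -7.1 kcal/mol reaction energy at M06-2X/def2-TZVP//B3LYP-D3(BJ)/def2-SVP in the gas phase, in electronic energy, between the reactant and the product, each at its lowest located minimum.

The last name comes with two basis sets, and I take the one shared with the geometry's level at the start. This gives a 34.2 kcal/mol barrier at ωB97X-D/def2-SVP//B3LYP-D3(BJ)/def2-SVP in the gas phase, in electronic energy, above the reactant at its lowest located minimum. Set against B3LYP-D3(BJ)/def2-SVP, ωB97X-D/def2-SVP//B3LYP-D3(BJ)/def2-SVP raises the barrier, counted from the reactant at its lowest located minimum, by 7.7 kcal/mol; both barriers are in electronic energy in the gas phase. Its two ends are separated by a -6.8 kcal/mol reaction energy at ωB97X-D/def2-SVP//B3LYP-D3(BJ)/def2-SVP in the gas phase, in electronic energy, between the reactant and the product, each at its lowest located minimum.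

I finish with its partner basis set. The step has a 32.6 kcal/mol barrier at ωB97X-D/def2-TZVP//B3LYP-D3(BJ)/def2-SVP in the gas phase, in electronic energy, above the reactant at its lowest located minimum. Its two ends are separated by a -9.1 kcal/mol reaction energy at ωB97X-D/def2-TZVP//B3LYP-D3(BJ)/def2-SVP in the gas phase, in electronic energy, between the reactant and the product, each at its lowest located minimum. Set against B3LYP-D3(BJ)/def2-SVP, ωB97X-D/def2-TZVP//B3LYP-D3(BJ)/def2-SVP raises the barrier, counted from the reactant at its lowest located minimum, by 6.1 kcal/mol; both barriers are in electronic energy in the gas phase.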